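`FC(F)(F)[C:1]#[N+:4][O-:7].C[C:8]1=[CH:2]CCCC1=O`

Study notes on one ring-forming step between a nitrile oxide and a cyclic enone.

On C1 of `FC(F)(F)[C:1]#[N+:4][O-:7]` sits the trifluoromethyl group, and C1 is tied by a triple bond to N4, which bears the formal plus charge. O7, bonded to N4, bears the formal minus charge. So this molecule offers a chain of three atoms, C1, N4 and O7, with a carbon at one end and an oxygen at the other.

In `C[C:8]1=[CH:2]CCCC1=O` the ring has six carbons. C8 carries a methyl group and is bonded to the ketone carbon. C2, the other end of the ring double bond, carries one hydrogen and a ring methylene. C8 has no hydrogen on it at all.

So there are two ends on each side. Which end of the chain meets which end of the double bond?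

The product as drawn is `C[C@:8]12C(=O)CCC[C@H:2]1[O:7][N:4]=[C:1]2C(F)(F)F`. Reading it off, C1 is joined to C8 and O7 is joined to C2. C1-C8 forms and O7-C2 forms, two new bonds, and a new ring closes: C8 to C1 to N4 to O7 to C2 and back to C8. C8-C2 drops to a single bond and is now the bond shared by the old carbocycle and the new ring. The chain C1, N4, O7 stays whole as a piece of that ring, and the formal charges on N4 and O7 are gone. C8 is now a quaternary carbon, with the methyl group, the ketone carbon, C1 and C2 on it. C2 holds its hydrogen, O7, C8 and a ring methylene. Both are stereocentres in the drawing. The ketone is untouched and no hydrogen moves. At the saddle point the reacting atoms form a ring of five atoms.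

No structure was relaxed in a solvent: each number there rests on single points at the gas-phase geometries and is set against the gas phase; energies are electronic, at B3LYP-D3(BJ)/def2-SVP, the barrier counted from the complex of the two partners; 0.5 kcal/mol or less counts as about the same.

In the calculation the step has a barrier of 13.9 kcal/mol in the gas phase.

The conductor-like model raises the barrier by 0.2 kcal/mol in acetonitrile and raises it by 0.1 kcal/mol in toluene: both count as about the same as in the gas phase.

C8 keeps its methyl group through the step.

SMD raises the barrier by 0.6 kcal/mol in acetonitrile and raises it by 0.6 kcal/mol in toluene.

For each solvent the two continuum models, the conductor-like one and SMD, give barriers within 0.5 kcal/mol of each other.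

By charge is meant the IAO charge.

The labelled atoms are C1, N4 and O7 of the nitrile oxide and C8 and C2 of the ring double bond: C1-C8 and O7-C2 form, C8-C2 drops to a single bond, and C1-N4 is drawn triple in the reactant and double in the product.

The labelled atoms bear 0.21 e less charge, whatever its sign, at the transition state than at the reactant end of the path.

In every 100 steps computed alike whose labelled atoms bear over 0.10 e less charge, signs aside, at the transition state, acetonitrile in the conductor-like model lowers the barrier in 31, raises it in 34 and leaves it about the same in 35: this step belongs to the 35 with about the same barrier; in SMD acetonitrile raises this step's barrier.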